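Notes to self on the hydrogen shift in `N#C[C@H]1C[C@H]2CN21`. What the forecaster could see: the two drawn structures, the list of bonds that change, and the method and medium. What it could not see: any length, any energy, any bond order from the calculation. Everything it said had to come out of the drawing.

The drawing first. The reaction is `N#C[C@H]1C[C@@H]2[N:8]1[CH2:2]2>>N#C[C@H]1C[C@@H]2[NH+:8]1[CH-:2]2`. The reactant is a bicycle in which a three-membered ring and a four-membered ring share the bond from N8 to the neighbouring ring carbon. C2 is the methylene carbon of the three-membered ring and is bonded to N8. The cyano group sits on a carbon of the four-membered ring. In this step C2-H2 breaks and N8-H2 forms. The product `N#C[C@H]1C[C@H]2[CH-:2][NH+:8]21` carries a formal negative charge on C2 and a formal positive charge on N8. The ring skeleton is drawn the same on both sides. C2, H2 and N8 form a ring of three atoms at the transition state.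

Now the forecaster's line of thought. The forecaster reasoned that H2 would have to bridge two atoms that are already bonded to each other. It reasoned that the angle at the moving hydrogen should therefore be acute and that the overlap between the old and the new bond should be poor. A shift of this kind was expected to be costly on geometry alone. The forecaster thought that the cyano group could not take up the negative charge on C2. It reasoned that the charge-separated product should therefore lie high above the reactant. The forecaster concluded that the transition state should look like the product, with the carbon-hydrogen bond expected to be stretched and the nitrogen-hydrogen bond expected to be close to its final length. The barrier was expected to carry both the cost of reaching that product and the cost of the poor three-atom geometry.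

Then the calculation, geometry first. The path starts with C2-H2 measuring 1.09 Å at the reactant end of the path. At the saddle point the calculation gives N8-H2 at 1.15 Å and C2-H2 at 1.44 Å at the transition state. On the far side it gives N8-H2 measuring 1.02 Å at the product end of the path.

For how far each bond has gone I need a convention: charges are IAO charges and bond orders are Wiberg bond orders in the IAO basis, at B3LYP-D3(BJ)/def2-SVP. The calculation gives N8-H2 with a bond order of 0.57 at the transition state and C2-H2 with a bond order of 0.32. As an average, the two forming and breaking bonds have made 65% of their change in bond order on average. The calculation also gives a synchronicity of 0.98 at the transition state, and along the path the bonds change in one stage. For the charges, the calculation gives -0.17 e on C2 at the reactant end of the path and then -0.34 e on C2 at the transition state.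

Energies next, and again the convention: energies are given in electronic energy at ωB97M-V/def2-TZVP//B3LYP-D3(BJ)/def2-SVP in the gas phase, unless something else is named, and a barrier is counted from the minimum at the reactant end of the path. The calculation gives a reaction energy of 51.2 kcal/mol in electronic energy between the minima at the two ends of the path at ωB97M-V/def2-TZVP//B3LYP-D3(BJ)/def2-SVP in the gas phase. For the climb it gives a 67.7 kcal/mol barrier in electronic energy above the minimum at the reactant end of the path at ωB97M-V/def2-TZVP//B3LYP-D3(BJ)/def2-SVP in the gas phase.

Verdicts, item by item. On the position of the saddle point: the blind forecast that the transition state would be late holds: the saddle point is late. On the new bond: the blind forecast of 1.22 Å for N8-H2 at the transition state came out 0.07 Å too long, which counts as a hit. On the old bond: the forecast of 1.40 Å for C2-H2 came out 0.04 Å too short, which counts as a hit. On the energy: the blind forecast of 66.0 kcal/mol for the barrier in electronic energy above the minimum at the reactant end of the path at ωB97M-V/def2-TZVP//B3LYP-D3(BJ)/def2-SVP in the gas phase came out 1.7 kcal/mol too low, which counts as a hit.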